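`C[n:3]1cc[cH:5][c:4]1N`

Student: If I quote a barrier for this hydrogen shift, how much does the number depend on the level at which it is evaluated?

Tutor: Begin with the bonds. C5-H5 breaks and C4-H5 forms, and that is the whole list of bonds made and broken. In `C[n:3]1cc[cH:5][c:4]1N` the hydrogen H5 sits on the ring carbon C5. Its neighbour C4 carries the amino group and is also bonded to the ring nitrogen N3, which bears the methyl group. The hydrogen moves from one carbon to the adjacent one, giving `C[N:3]1[CH+]C=[C-:5][C@H:4]1N`. As drawn, C4 now has four single bonds: to N3, to C5, to the amino nitrogen and to the former H5. C5 is left with a formal negative charge, and the carbon on the other side of N3 is drawn with a formal positive charge. The five-membered ring of the molecule stays closed throughout.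

At the saddle point H5, C4 and C5 make up a three-membered ring of reacting atoms, while N3 stands outside it, attached to C4.

The saddle point and the minima on either side of it were optimised at B3LYP-D3(BJ)/def2-SVP in the gas phase. Each further level is a single point on those structures. That leaves your question in a sharper form. What happens to the barrier when the dispersion term is left off? What happens with another level that also has another basis set? And with a third?

One convention comes ahead of any energy: what follows is electronic energy at B3LYP-D3(BJ)/def2-SVP in the gas phase wherever nothing else is named, with each barrier counted from the minimum at the reactant end of the path.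

Take the shifts one level at a time, starting with the closest relative of the geometry's own level. The calculation finds that going from B3LYP-D3(BJ)/def2-SVP to B3LYP/def2-SVP//B3LYP-D3(BJ)/def2-SVP, in electronic energy in the gas phase, moves the barrier, counted from the minimum at the reactant end of the path, by 0.0 kcal/mol, which counts as about the same. Turning to the next level, going from B3LYP-D3(BJ)/def2-SVP to M06-2X/def2-TZVP//B3LYP-D3(BJ)/def2-SVP, in electronic energy in the gas phase, moves the barrier, counted from the minimum at the reactant end of the path, by 0.9 kcal/mol, which counts as about the same. For the remaining one, going from B3LYP-D3(BJ)/def2-SVP to ωB97M-V/def2-TZVP//B3LYP-D3(BJ)/def2-SVP, in electronic energy in the gas phase, lowers the barrier, counted from the minimum at the reactant end of the path, by 3.4 kcal/mol.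

Now the barriers themselves, in the same order of levels. How high is the saddle point of this hydrogen shift at each of them? For the move of H5 between the two ring carbons, with the saddle point and the minima on both sides kept as optimised at B3LYP-D3(BJ)/def2-SVP, the barrier in electronic energy above the minimum at the reactant end of the path in the gas phase comes to 75.3 kcal/mol at B3LYP-D3(BJ)/def2-SVP, 75.3 kcal/mol at B3LYP/def2-SVP, 74.4 kcal/mol at M06-2X/def2-TZVP and 71.9 kcal/mol at ωB97M-V/def2-TZVP.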